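`C[C:7]#[N+:8][N-:2][C:5](CC#N)=[CH2:1]`

A: A methyl group sits on C7, a cyanomethyl group sits on C5, and C1 is a methylene end: `C[C:7]#[N+:8][N-:2][C:5](CC#N)=[CH2:1]>>C[C:7]1=[N:8][N:2]=[C:5](CC#N)[CH2:1]1`. N8 bears the formal plus charge and N2 bears the formal minus charge.

B: Five atoms run from C7 to C1. Which bonds have to change?

A: C7-C1 forms, and it is the one new bond. C5-C1 drops to a single bond, and N2-C5 rises to a double bond. C7-N8 is drawn triple on the left and double on the right. The product holds a five-membered ring with two adjacent nitrogens.

B: What do we call this step?

A: The step drawn here, read from left to right, is a 1,5-electrocyclisation of an N-vinyl nitrile imine.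

B: Then to the saddle point. How long is the new bond there?

A: The optimised structure has a C7-C1 distance of 2.38 Å at the transition state, and the product has a C7-C1 distance of 1.51 Å at the product end of the path. For the electronic side of the picture, by bond order is meant the Wiberg bond order in the IAO basis, by charge the IAO charge, at B3LYP-D3(BJ)/def2-SVP. The saddle point carries a C7-C1 bond order of 0.33 at the transition state. C7-C1 stands at 28% of its change in bond order.

B: Where does that place the transition state on the path?

A: The transition state is early.

B: And the other bonds of the chain?

A: The same geometry shows an N2-C5 bond order of 1.35 at the transition state, a C5-C1 bond order of 1.52 and a C7-N8 bond order of 2.08. Between the two nitrogens stands an N2-N8 bond order of 1.31.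

B: Does anything intervene between the two ends of the path?

A: The path has a single stage, and the saddle point has a single imaginary frequency of 474i cm-1.

B: Does one end of the new bond give electrons to the other as the ring closes?

A: The calculation places a charge of 0.04 e on C7 at the reactant end of the path and a charge of 0.09 e on C7 at the transition state. For the methylene end there is a charge of -0.38 e on C1 at the reactant end of the path and a charge of -0.39 e on C1 at the transition state.

B: How high is the climb, and where does the step end?

A: Here energies are given in electronic energy at M06-2X/def2-TZVP//B3LYP-D3(BJ)/def2-SVP in the gas phase, unless something else is named, and a barrier is counted from the minimum at the reactant end of the path. The path crosses a 20.1 kcal/mol barrier in electronic energy above the minimum at the reactant end of the path at M06-2X/def2-TZVP//B3LYP-D3(BJ)/def2-SVP in the gas phase. The step closes with a -42.1 kcal/mol reaction energy in electronic energy between the minima at the two ends of the path at M06-2X/def2-TZVP//B3LYP-D3(BJ)/def2-SVP in the gas phase.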